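A: In `C[C:4](=[O:2])[C-:3](C)[N+:1]#[C:9]C#N>>C[c:4]1[o:2][c:9](C#N)[n:1][c:3]1C` the left side has a methyl group on C4, and C4 is the carbonyl carbon, doubly bonded to O2. C3 carries a methyl group too, along with the formal negative charge, and it is bonded to C4 and to N1. N1 carries the formal positive charge and is triply bonded to C9, and C9 bears a cyano group.

B: And the right side?

A: An oxazole, a five-membered ring. Its ring atoms are O2, C9, N1, C3 and C4, the cyano group stays on C9, and each methyl group stays on its carbon. As drawn, from left to right, this step is a ring closure of a C-acyl nitrile ylide to an oxazole.

B: Which atoms does the new bond join?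

A: The carbonyl oxygen and the carbon with the cyano group. O2 and C9 are the two ends of the chain O2, C4, C3, N1, C9, so the chain closes on itself. One bond forms, C9-O2. Nothing leaves and no hydrogen moves. C4-O2 drops to a single bond, and C3-C4 rises to a double bond. On C9-N1 the drawing has a triple bond on the left and a double bond in the ring.

B: Where does the path itself come from?

A: In the calculation, the saddle point and the minima on both sides were optimised at B3LYP-D3(BJ)/def2-SVP. Every other level here is a single point on those structures.

B: Then two things are open. How high is the barrier at each level, and how far does each level stand from the level of the geometry?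

A: Take the shifts, with the levels by name, one functional after another. What follows is electronic energy at B3LYP-D3(BJ)/def2-SVP in the gas phase, with each barrier counted from the reactant at its lowest located minimum, wherever nothing else is named. Going from B3LYP-D3(BJ)/def2-SVP to M06-2X/6-311+G(d,p)//B3LYP-D3(BJ)/def2-SVP, in electronic energy in the gas phase, raises the barrier, counted from the reactant at its lowest located minimum, by 2.1 kcal/mol.

B: What about the same name with the other basis set, M06-2X/def2-TZVP?

A: Going from B3LYP-D3(BJ)/def2-SVP to M06-2X/def2-TZVP//B3LYP-D3(BJ)/def2-SVP, in electronic energy in the gas phase, raises the barrier, counted from the reactant at its lowest located minimum, by 2.3 kcal/mol.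

B: Next, PBE0-D3(BJ)/def2-SVP. What does it do?

A: Going from B3LYP-D3(BJ)/def2-SVP to PBE0-D3(BJ)/def2-SVP//B3LYP-D3(BJ)/def2-SVP, in electronic energy in the gas phase, moves the barrier, counted from the reactant at its lowest located minimum, by 0.1 kcal/mol: the two values count as about the same.

B: And ωB97M-V/def2-TZVP?

A: Going from B3LYP-D3(BJ)/def2-SVP to ωB97M-V/def2-TZVP//B3LYP-D3(BJ)/def2-SVP, in electronic energy in the gas phase, moves the barrier, counted from the reactant at its lowest located minimum, by 0.3 kcal/mol: the two values count as about the same.

B: Now the barriers themselves, for the closure at C9-O2, in the same order of levels. How high is each?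

A: Keeping the structures of the saddle point and of the minima on both sides as B3LYP-D3(BJ)/def2-SVP gave them, the barrier in electronic energy above the reactant at its lowest located minimum in the gas phase is 2.1 kcal/mol at B3LYP-D3(BJ)/def2-SVP, 4.2 kcal/mol at M06-2X/6-311+G(d,p), 4.4 kcal/mol at M06-2X/def2-TZVP, 2.2 kcal/mol at PBE0-D3(BJ)/def2-SVP and 2.4 kcal/mol at ωB97M-V/def2-TZVP.

B: What about the other end of the path, the oxazole `Cc1nc(C#N)oc1C`?

A: The closure carries a reaction energy that comes to -41.6 kcal/mol in electronic energy between the reactant and the product, each at its lowest located minimum at B3LYP-D3(BJ)/def2-SVP in the gas phase. Next comes a reaction energy that comes to -48.4 kcal/mol in electronic energy between the reactant and the product, each at its lowest located minimum at M06-2X/6-311+G(d,p)//B3LYP-D3(BJ)/def2-SVP in the gas phase. Beside it stands a reaction energy that comes to -49.0 kcal/mol in electronic energy between the reactant and the product, each at its lowest located minimum at M06-2X/def2-TZVP//B3LYP-D3(BJ)/def2-SVP in the gas phase. The calculation then has a reaction energy that comes to -48.0 kcal/mol in electronic energy between the reactant and the product, each at its lowest located minimum at PBE0-D3(BJ)/def2-SVP//B3LYP-D3(BJ)/def2-SVP in the gas phase. Closing the series stands a reaction energy that comes to -50.7 kcal/mol in electronic energy between the reactant and the product, each at its lowest located minimum at ωB97M-V/def2-TZVP//B3LYP-D3(BJ)/def2-SVP in the gas phase.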